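The hydroxymethyl member is drawn as `N#CC[N:1]=[N+:8]=[N-:7].C/[CH:4]=[CH:3]\CO>>C[C@@H:4]1[N:7]=[N:8][N:1](CC#N)[C@@H:3]1CO`, and the ethyl member as `N#CC[N:1]=[N+:8]=[N-:7].CC/[CH:3]=[CH:4]\C>>CC[C@@H:3]1[N:1](CC#N)[N:8]=[N:7][C@@H:4]1C`. The two reactions shown share their class: either one, taken from left to right as drawn, is a 1,3-dipolar cycloaddition of an azide to an alkene. One group separates the two structures: C3 of the alkene carries a hydroxymethyl group in the hydroxymethyl member and an ethyl group in the ethyl member. On the left-hand side of each reaction stand two molecules: the same azide, with a cyanomethyl group on N1, and an alkene with a double bond between C3 and C4 and a methyl group on C4. On the right-hand side stands one molecule, built on a ring of five atoms: N1, N8, N7, C4 and C3. The right-hand side has two bonds that the left-hand side lacks, N1-C3 and N7-C4. N1-N8 and C3-C4 each drop to a single bond, and the formal charges on N8 and N7 are gone; no link between two atoms is lost outright. The changed group is attached directly to C3, an atom whose bonds change, on both sides of each reaction: on the left-hand side at an end of the double bond, on the right-hand side as a substituent outside the ring, on the ring atom between N1 and C4. The oxygen of the hydroxymethyl group stands one carbon away from C3, in the position of the terminal methyl carbon of the ethyl group. Reactants and products keep the structures optimised at B3LYP-D3(BJ)/def2-SVP, where their harmonic frequencies are computed as well; for both members the reaction energy is taken between the separate, relaxed molecules of the two sides, right-hand side less left-hand side; lower means further towards the negative; at 1.0 kcal/mol or less apart, two reaction energies are too close to call; the level B3LYP-D3(BJ)/def2-SVP and the gas phase are common to the four reaction energies; each free energy is that of ideal gases at 1 atm and 298.15 K; both reactions join two molecules into one; the entropy lost with the free motion of two molecules enters only the free energy, with a plus sign. Taken in electronic energy, the reaction energy is -35.2 kcal/mol in the hydroxymethyl member's case and -32.4 kcal/mol in the ethyl member's, so that the hydroxymethyl member lies 2.8 kcal/mol lower. In free energy, -16.2 kcal/mol is computed as the reaction energy of the hydroxymethyl member, -13.6 kcal/mol as that of the ethyl member; the hydroxymethyl member's reaction energy is the lower of the two, by 2.6 kcal/mol. The ethyl member's reaction energy less the hydroxymethyl member's equals the energy of an exchange on paper, in which the ethyl member's reaction runs forwards and the hydroxymethyl member's backwards. The shifts from electronic energy to free energy are +19.0 kcal/mol (the hydroxymethyl member) and +18.8 kcal/mol (the ethyl member); the difference was +2.8 kcal/mol and becomes +2.6 kcal/mol: a change of 0.2 kcal/mol. From 505 reactions of this class 490 pairs were formed and counted: by size, reaction energies shift by 17.6 kcal/mol in the median and differences change by 0.4 kcal/mol; eight in ten differences change by no more than 0.7 kcal/mol; 350 pairs can be ranked in electronic energy, and in free energy the ranking is unchanged in 320, reversed in 1 and lost, as too close, in 29; this pair was itself counted. For one more pair from the class, estimate the difference in free energy by the one in electronic energy; eight times out of ten the two lie within 0.7 kcal/mol; in 320 of the 350 ranked pairs the lower member stays the same; single reaction energies are shifted at least twice as much, 17.6 kcal/mol against 0.4 kcal/mol in the median; the counts compare one setting with the other and give no verdict on the harmonic treatment. For this pair the rule is off by 0.2 kcal/mol, a miss within the 0.7 kcal/mol that covers eight pairs in ten; and the hydroxymethyl member keeps the lower reaction energy from electronic energy to free energy.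

How often such an estimate holds was counted on some computed cases of the class; for further cases it may hold less often.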